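Exam question: for the step `C1C[N+:1]([O-:5])=[CH:4]C1.COCC[C:7]#[CH:9]>>COCC[C:7]1=[CH:9][C@@H:4]2CCC[N:1]2[O:5]1`, how high is the barrier, and what does that number depend on?

The five-membered ring of `[O-:5][N+:1]1=[CH:4]CCC1` holds N1, which carries O5 with a formal negative charge, and C4, a ring carbon with one hydrogen that is double-bonded to N1. In `[CH:9]#[C:7]CCOC` the terminal carbon C9 bears one hydrogen and is triple-bonded to C7, which bears a methoxyethyl chain. Two bonds form, C4-C9 and O5-C7, while C4-N1 drops to a single bond and C7-C9 drops to a double bond. The product `COCC[C:7]1=[CH:9][C@@H:4]2CCC[N:1]2[O:5]1` has a new five-membered ring holding N1, O5, C7, C9 and C4.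

As drawn, from left to right, this step is a 1,3-dipolar cycloaddition of a nitrone to an alkyne.

The forecaster reasoned that the methoxyethyl chain should neither conjugate with the triple bond nor activate the alkyne electronically. It judged the cyclic nitrone a fairly good dipole and the alkyne unactivated, so it expected an ordinary frontier orbital gap. The forecaster expected a barrier typical of an unactivated alkyne with a nitrone, somewhat above those of strongly polarized partners. The forecaster argued that turning pi bonds into two sigma bonds should make the step strongly downhill. It thought that the new bicyclic framework and the lost conjugation in the nitrone should take back some of that gain.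

Now to the calculation. Unless the sentence names something else, read every energy as electronic energy at ωB97M-V/def2-TZVP on geometries from B3LYP-D3(BJ)/def2-SVP in the gas phase and every barrier as measured from the separated molecules. The starting figure for the step is a barrier that comes to 12.5 kcal/mol above the separated molecules, in electronic energy at ωB97M-V/def2-TZVP//B3LYP-D3(BJ)/def2-SVP in the gas phase. The blind forecast of 15.0 kcal/mol for the barrier in electronic energy above the separated molecules at ωB97M-V/def2-TZVP//B3LYP-D3(BJ)/def2-SVP in the gas phase turned out 2.5 kcal/mol too high.

The first correction brings a barrier that comes to 13.7 kcal/mol above the separated molecules, in electronic energy with zero-point energy at ωB97M-V/def2-TZVP//B3LYP-D3(BJ)/def2-SVP in the gas phase. The enthalpy of activation is the enthalpy of the transition state minus that of the reactants: electronic energy plus zero-point energy, plus the thermal energy of the molecules at the chosen temperature and the pressure-volume term. For this step that quantity is a barrier that comes to 13.2 kcal/mol above the separated molecules, in enthalpy at ωB97M-V/def2-TZVP//B3LYP-D3(BJ)/def2-SVP in the gas phase. Free energy comes next, with a barrier that comes to 26.1 kcal/mol above the separated molecules, in free energy (harmonic, 1 atm) at ωB97M-V/def2-TZVP//B3LYP-D3(BJ)/def2-SVP in the gas phase. The treatment of the low modes brings a barrier that comes to 27.0 kcal/mol above the separated molecules, in free energy (low modes after Grimme, 1 atm) at ωB97M-V/def2-TZVP//B3LYP-D3(BJ)/def2-SVP in the gas phase. The standard state is the remaining choice. With harmonic modes it leads to a barrier that comes to 24.2 kcal/mol above the separated molecules, in free energy (harmonic, 1 M) at ωB97M-V/def2-TZVP//B3LYP-D3(BJ)/def2-SVP in the gas phase. With the treated low modes it leads to a barrier that comes to 25.1 kcal/mol above the separated molecules, in free energy (low modes after Grimme, 1 M) at ωB97M-V/def2-TZVP//B3LYP-D3(BJ)/def2-SVP in the gas phase.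

All of these figures count from the separated molecules. The two partners also form a complex at the reactant end of the path. The calculation has a barrier that comes to 19.7 kcal/mol above the complex of the two partners, in electronic energy at ωB97M-V/def2-TZVP//B3LYP-D3(BJ)/def2-SVP in the gas phase. The same complex serves as the zero for a barrier that comes to 21.4 kcal/mol above the complex of the two partners, in free energy (low modes after Grimme, 1 M) at ωB97M-V/def2-TZVP//B3LYP-D3(BJ)/def2-SVP in the gas phase. Counted from the complex of the two partners the barrier in electronic energy at B3LYP-D3(BJ)/def2-SVP in the gas phase is 9.5 kcal/mol higher than counted from the separated molecules. The depth of the complex is no sharp number here: in a double-zeta basis close partners borrow each other's basis functions, and that lowers both the complex and the transition state by a few kcal/mol against the separated molecules.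

Where does the step lead? The step has a reaction energy of -52.1 kcal/mol between the separate, relaxed molecules of the two sides, in electronic energy at ωB97M-V/def2-TZVP//B3LYP-D3(BJ)/def2-SVP in the gas phase. The blind forecast of -35.0 kcal/mol for the reaction energy in electronic energy between the separate, relaxed molecules of the two sides at ωB97M-V/def2-TZVP//B3LYP-D3(BJ)/def2-SVP in the gas phase turned out 17.1 kcal/mol too high. The path has a reaction energy of -42.6 kcal/mol between the minima at the two ends of the path, in electronic energy at ωB97M-V/def2-TZVP//B3LYP-D3(BJ)/def2-SVP in the gas phase. The geometry method has a reaction energy of -39.5 kcal/mol between the minima at the two ends of the path, in electronic energy at B3LYP-D3(BJ)/def2-SVP in the gas phase.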